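`c1ccc([N+:9](=[CH2:7])[O-:2])cc1.CC[C:3]#[CH:1]>>CC[C:3]1=[CH:1][O:2][N:9](c2ccccc2)[CH2:7]1`

`c1ccc([N+:9](=[CH2:7])[O-:2])cc1.CS[C:3]#[CH:1]>>CS[C:3]1=[CH:1][O:2][N:9](c2ccccc2)[CH2:7]1`

The pair shown is made of two reactions of a single class: from left to right as drawn, a 1,3-dipolar cycloaddition of a nitrone to an alkyne each time.

Both the ethyl member and the methylthio member start from the same nitrone on the left-hand side: C7 is a methylene end, double-bonded to N9, and N9 carries a phenyl group and O2, with a plus charge on N9 and a minus charge on O2. Its partner in each member is an alkyne with a hydrogen on C1 and a substituent on C3. On the right-hand side each member has one molecule, with a ring of five atoms running C3, C1, O2, N9, C7 and back to C3. Two bonds are new there: C7-C3 forms, and O2-C1 forms. The C7-N9 double bond drops to a single bond, and the C3-C1 triple bond of the alkyne is a double bond in the ring. The formal charges on N9 and O2 are gone. The one group that is changed is the substituent on C3: an ethyl group, bonded through carbon, in the ethyl member, and a methylthio group, bonded through sulfur, in the methylthio member. On both sides that group sits directly on C3, itself an atom whose bonds change.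

At neither level is a structure relaxed again: reactants and products stand as optimised at B3LYP-D3(BJ)/def2-SVP; either member's reaction energy is a difference between the separate, relaxed molecules of the two sides: right-hand side less left-hand side; the four reaction energies are electronic energies, computed for the gas phase; reaction energies are ranked with their signs, the more negative being the lower, and not ranked at 1.0 kcal/mol or less apart. At B3LYP-D3(BJ)/def2-SVP, -53.5 kcal/mol is computed as the reaction energy of the ethyl member, -54.7 kcal/mol as that of the methylthio member: the methylthio member is lower in reaction energy by 1.2 kcal/mol. At B3LYP-D3(BJ)/def2-TZVP the ethyl member shows a reaction energy of -44.9 kcal/mol, the methylthio member one of -46.4 kcal/mol; the difference comes to 1.5 kcal/mol, and the lower value belongs to the methylthio member. The difference, the methylthio member's reaction energy less the ethyl member's, is what a formal exchange would cost or give: the methylthio member's reaction forwards together with the ethyl member's backwards. From B3LYP-D3(BJ)/def2-SVP to B3LYP-D3(BJ)/def2-TZVP, +8.6 kcal/mol is the shift of the ethyl member's reaction energy and +8.3 kcal/mol that of the methylthio member's; with its sign, the difference is -1.2 kcal/mol before and -1.5 kcal/mol after the change, 0.3 kcal/mol apart. Within the class (301 counted pairs from 307 reactions), this change of level shifts a reaction energy by 7.6 kcal/mol and the difference within a pair by 0.6 kcal/mol, median sizes; in eight pairs out of ten the difference changes by at most 1.0 kcal/mol; of 193 pairs with a lower member at B3LYP-D3(BJ)/def2-SVP, that member is still the lower at B3LYP-D3(BJ)/def2-TZVP in 177, the other one in none, and the call is too close in 16; this pair is part of that count. On a further pair from this class, carry the difference at B3LYP-D3(BJ)/def2-SVP over unchanged; eight times out of ten the difference at B3LYP-D3(BJ)/def2-TZVP lies within 1.0 kcal/mol of that; the ranking is kept in 177 of 193 ranked pairs; one reaction energy alone shifts by 7.6 kcal/mol in the median, at least double the 0.6 kcal/mol of a difference; whether either level is right in itself, these counts do not say. This pair: a change of 0.3 kcal/mol in the difference, within the 1.0 kcal/mol that covers eight pairs in ten; at B3LYP-D3(BJ)/def2-SVP as at B3LYP-D3(BJ)/def2-TZVP, the lower reaction energy belongs to the methylthio member.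

How often such an estimate holds was counted on some computed cases of the class; for further cases it may hold less often.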